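The forecaster was shown two structures, the bonds that were to change, and the level and medium, and there its view ended: it had no energy, no distance and no orbital in hand. What, then, is on the page? The reaction as drawn is `C[C:1](C)=[S+:9][O-:5].CCOC(=O)[C:3]#[CH:2]>>CCOC(=O)[C:3]1=[CH:2][C:1](C)(C)[S:9][O:5]1`. As drawn, from left to right, this step is a 1,3-dipolar cycloaddition of a sulfine (a thiocarbonyl oxide) to an alkyne. Partner A is `C[C:1](C)=[S+:9][O-:5]`, which bears C1, O5 and S9, and partner B is `[CH:2]#[C:3]C(=O)OCC`, which bears C2 and C3.

Read the drawing atom by atom. In partner A, C1 carries two methyl groups and is double-bonded to S9, and S9 carries O5, with the positive formal charge on S9 and the negative one on O5. In partner B, C2 is the terminal alkyne carbon with its hydrogen, and C3 carries the ethyl ester group. Two bonds form, C1-C2 and O5-C3, and a five-membered ring closes from C1, C2, C3, O5 and S9. C1-S9 drops to a single bond, and C2-C3 drops to a double bond.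

What can be reasoned from that alone? The forecaster reasoned that C2, as the beta carbon of the conjugated ester, would be the site of nucleophilic attack. It reasoned that C1 would be the nucleophilic end of the dipole. The forecaster expected the C1-C2 contact to dominate, and it expected O5 to close onto C3 only as the ring took shape. The forecaster expected a shorter contact at C1-C2 than at O5-C3 at the transition state. The two methyl groups on C1 should add some cost, and the ester group should lower the barrier. The forecaster thought sulfines moderately reactive dipoles, and it guessed its barrier above the complex of the two partners from there. The forecaster judged bond formation to be about midway overall, and it concluded that the transition state would be central.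

Each of those claims needs a number behind it. Before any energy can be read, its terms must be fixed: what follows is enthalpy at ωB97M-V/def2-TZVP on geometries from B3LYP-D3(BJ)/def2-SVP in the gas phase wherever nothing else is named, with each barrier counted from the complex of the two partners. How much enthalpy separates the two ends of the path? The calculation sets a reaction energy in enthalpy between the minima at the two ends of the path at ωB97M-V/def2-TZVP//B3LYP-D3(BJ)/def2-SVP in the gas phase that comes to -44.5 kcal/mol. Is there a resting place between those ends? The path runs in one stage.

Which pair of frontier orbitals lies closest? The gap from the HOMO of partner B to the LUMO of partner A at B3LYP-D3(BJ)/def2-SVP, 6.0 eV, is larger than the gap from the HOMO of partner A to the LUMO of partner B at B3LYP-D3(BJ)/def2-SVP, 5.0 eV. What does the approach cost each molecule? The electronic distortion energy of partner A at B3LYP-D3(BJ)/def2-SVP in the gas phase, 17.1 kcal/mol, is larger than that of partner B, 9.4 kcal/mol. And what do the two get back once they touch? The distorted pair answers with an electronic interaction energy of -16.0 kcal/mol between the two distorted partners at the transition state at B3LYP-D3(BJ)/def2-SVP in the gas phase. Does this bookkeeping close? The 17.1 kcal/mol of electronic energy to distort partner A, the 9.4 kcal/mol of electronic energy to distort partner B and the electronic interaction energy of -16.0 kcal/mol between them add up to the barrier of 10.5 kcal/mol in electronic energy above the separated molecules at B3LYP-D3(BJ)/def2-SVP in the gas phase.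

How high, then, is the climb itself? The calculation gives a barrier in enthalpy above the complex of the two partners at ωB97M-V/def2-TZVP//B3LYP-D3(BJ)/def2-SVP in the gas phase that comes to 25.9 kcal/mol. The blind forecast of 17.0 kcal/mol for the barrier in enthalpy above the complex of the two partners at ωB97M-V/def2-TZVP//B3LYP-D3(BJ)/def2-SVP in the gas phase came out 8.9 kcal/mol too low.

Now the geometry of the saddle point. What distance separates the two carbons that must bond? The optimised structure has C1-C2 measuring 2.04 Å at the transition state. The forecast of 2.20 Å for C1-C2 came out 0.16 Å too long. The finished ring has C1-C2 measuring 1.51 Å at the product end of the path. And what separates the oxygen from its carbon? The same saddle point has O5-C3 measuring 2.35 Å at the transition state. The forecast of 2.55 Å for O5-C3 came out 0.20 Å too long. The finished ring has O5-C3 measuring 1.36 Å at the product end of the path.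

A distance is still only a distance; what has to be known as well is how much bond is present across it. The bond orders are of Wiberg's kind, in the IAO basis, at B3LYP-D3(BJ)/def2-SVP. The bond order of C1-C2 at the transition state, 0.44, is larger than that of O5-C3, 0.22. The bonds already present in the partners show C1-S9 with a bond order of 1.23 at the transition state, C2-C3 with a bond order of 2.41 and S9-O5 with a bond order of 1.19.

How much of the journey do the new bonds have behind them? C1-C2 has covered 44% of the way to its product bond order, and O5-C3 has covered 20% of the way to its product bond order. What of the sequence along the path? Along the path C1-C2 changes before O5-C3. The two forming bonds have made 32% of their change in bond order on average at the transition state. That leaves the character of the saddle point as a whole. The blind forecast that the transition state would be central does not hold: this is an early transition state.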